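Look at the step: `[Ni:1]([CH2:3][CH2:4]c1cccc2c1cccc2-c1oc2ccc(N)cc2n1)(<-[P:2](C(C)C)(C(C)C)C(C)C)[Cl:6]>>[NiH:1]<-1([Cl:6])(<-[P:2](C(C)C)(C(C)C)C(C)C)<-[CH:4](=[CH2:3]1)c1cccc2c(cccc21)-c1oc2ccc(N)cc2n1`

Begin at the amino group on the benzoxazole and walk inward. The carbon between the oxygen and nitrogen of that ring holds a naphthalene, and from the other ring of the naphthalene you reach C4, which carries H4. C4 is bonded to C3, and C3 is bonded to Ni1, where your walk ends. At the start Ni1 carries triisopropylphosphine and chloride. What kind of step is this? The change drawn is a beta-hydride elimination at nickel. Which atoms change partners? As drawn, Ni1-H4 forms, and C4-H4 breaks. Where do the figures come from? A neural network potential named OrbMol v2 produced both energies and geometries. Which spin state do you work in? All three points were computed with paired spins, as a singlet.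

How do you read the finish of the drawing? Arrows mark ligand atoms that lend electrons to the metal, and arrows from neighbouring carbons stand together for one side-on hold. What does the start conceal? Though it is not drawn, at the start H4 and C4 are already held by Ni1, an agostic contact. And how do the ligands stand around the metal? At the start C3 stands across Ni1 from P2, at the end the former H4 from Cl6; rearranged forms were not computed.

Now follow the shape. C4-H4 is 1.26 Å at the outset, and at the outset Ni1-C4 measures 2.10 Å. The angle C4-H4-Ni1 is 95° at the outset, and at the outset Ni1-C3 is 1.89 Å, at the top 2.00 Å. At the outset C3-C4 is 1.46 Å, at the top 1.39 Å, at the finish 1.36 Å. Ni1-H4 moves from 1.58 Å through 1.44 Å at the top to 1.44 Å. Ni1-P2 is 2.25 Å at the outset, 2.19 Å at the top and 2.15 Å at the finish, and Ni1-Cl6 goes from 2.18 Å through 2.22 Å at the top to 2.25 Å. What of the breaking bond at the top? No length is given for C4-H4 at the saddle point, where the method is less sure.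

What does the step cost? Barriers start from the starting minimum, as gas-phase electronic energy, unless said otherwise; a small network trained on like steps at ωB97M-V/def2-TZVPD corrected the electronic energies. You climb to a saddle point 2.2 kcal/mol above the start in electronic energy, and the thermal tally gives 2.1 kcal/mol as the free energy of activation at 298 K and one atmosphere (low modes treated after Grimme). The path was followed from one initial conformer. From the finish, you face a return barrier of 3.4 kcal/mol in electronic energy. The second minimum sits 1.2 kcal/mol below the first in electronic energy. The free energy of the step at 298 K comes to 0.0 kcal/mol. The correction enters the electronic energy only, and the thermal terms are the potential's own. What is missing from the electronic figures? The electronic energies contain no zero-point energy, and a hydrogen moves in this step. How far can you trust them? OrbMol v2 approximates ωB97M-V in def2-TZVPD. One barrier of the step, forward or back, is near the error of the method. And what lies outside this walk? This is one step of the cycle, from a complex treated as already formed.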